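In the reactant `C[CH2:6][CH:8](N)[C:1](C)(C)[O:2]N` the two central carbons C1 and C8 are bonded to each other and stay so throughout. C1 carries two methyl groups and the oxygen O2, which in turn bears an amino group. C8 carries a hydrogen, an amino group and the methylene carbon C6 of an ethyl group. In the product `C[CH2:6][C:1](C)(C)[CH:8](N)[O:2]N` the two substituents have changed places. The bonds C1-O2 and C8-C6 break. The bonds C1-C6 and C8-O2 form. The reacting atoms C1, O2, C8 and C6 make up a ring of four atoms at the transition state.

What would one expect from these structures alone? The forecaster reasoned that a stretching C1-O2 bond would leave C1 as a cation-like centre supported by its two methyl groups. It reasoned that the lone pairs on O2 could reach toward C8, and that the amino group on C8 would help this carbon to take up the oxygen. The oxygen shift should therefore start with the loosening of C1-O2, well before C8-O2 closes. The forecaster expected the ethyl shift to be the harder part, so that the path would run in an oxygen-led stage and then a carbon-led stage. The forecaster judged the product to be close in energy to the reactant, and it concluded that the transition state would be central. A double shift with an alkyl migrator should cost a great deal, but the forecaster thought that the support at C1 and the lone pairs of oxygen and nitrogen would soften the barrier.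

Two conventions are needed to follow the path: energies are given in electronic energy at B3LYP-D3(BJ)/def2-SVP in the gas phase, unless something else is named, and a barrier is counted from the minimum at the reactant end of the path, and the bond orders are of Wiberg's kind, in the IAO basis. The place to look on the way up is the pair of bonds that must go, set against the pair that must come: at 25% of the stretch of the path in which the bonds change the electronic energy at B3LYP-D3(BJ)/def2-SVP in the gas phase is 66.2 kcal/mol above the minimum at the reactant end of the path, with C1-C6 at 2.37 Å (bond order 0.11), C8-O2 at 2.56 Å (0.02), C8-C6 at 2.05 Å (0.61), C1-O2 at 2.03 Å (0.50). Where does the top of the path lie? In the calculation, the transition state comes at 39% of the stretch of the path in which the bonds change. The calculation finds there a 77.6 kcal/mol barrier in electronic energy above the minimum at the reactant end of the path at B3LYP-D3(BJ)/def2-SVP in the gas phase. A single-point energy on the same geometries yields an 85.7 kcal/mol barrier in electronic energy above the minimum at the reactant end of the path at ωB97M-V/def2-TZVP//B3LYP-D3(BJ)/def2-SVP in the gas phase. As to the height, the blind forecast of 48.0 kcal/mol for the barrier in electronic energy above the minimum at the reactant end of the path at B3LYP-D3(BJ)/def2-SVP in the gas phase was 29.6 kcal/mol too low. On the location of the saddle point, the blind forecast that the transition state would be central holds: judged by how far the bond changes have come, the transition state is central.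

How do the four bonds share out the path? For the two breaking bonds, along the path C1-O2 and C8-C6 change together. For the two forming bonds, along the path C1-C6 changes before C8-O2. Where the two bonds to oxygen are concerned, the blind forecast that C1-O2 would change before C8-O2 along the path holds: along the path C1-O2 changes before C8-O2. The forecast that the path would run in two stages does not hold: the path has a single stage.

What remains is to see where the oxygen stands once the carbon skeleton has its new connectivity. The bond to watch is C8-O2, next to the three others: at 100% of the stretch of the path in which the bonds change the electronic energy at B3LYP-D3(BJ)/def2-SVP in the gas phase is 9.6 kcal/mol above the minimum at the reactant end of the path, with C1-C6 at 1.56 Å (bond order 0.97), C8-O2 at 1.73 Å (0.71), C8-C6 at 2.56 Å (0.01), C1-O2 at 2.55 Å (0.01).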